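In `C[C:3](/[CH:1]=[C:5](/C1CCC1)[CH:7]=[CH2:4])=[C:2]=O>>C[C:3]1=[CH:1][C:5](C2CCC2)=[CH:7][CH2:4][C:2]1=O`, the one bond that has to be made is C2-C4, and no pair of atoms bonded on the left is parted on the right. As drawn, from left to right, this step is a six-electron ring closure of a dienylketene to a cyclohexa-2,4-dienone. The reactant `[CH2:4]=[CH:7]/[C:5](=[CH:1]\[C:3](C)=[C:2]=O)C1CCC1` is a ketene that carries a vinyl-substituted alkene; the central carbon of the ketene is C2, and the terminal methylene carbon of the vinyl group is C4. The product `C[C:3]1=[CH:1][C:5](C2CCC2)=[CH:7][CH2:4][C:2]1=O` is a six-membered ring ketone with two carbon-carbon double bonds in the ring, and with one methyl group and one cyclobutyl group on it. The new bond C2-C4 closes that ring by joining the two ends of the chain. C2-C3 is a double bond of the ketene on the left; it drops to a single bond, and C2 becomes the ketone carbon. C1-C5 drops to a single bond, and C7-C4 drops to a single bond as well. C3-C1 rises to a double bond, and so does C5-C7. The methyl group is on C3 and the cyclobutyl group on C5, and both of these carbons carry a new double bond on the right. C1 and C7 bear one hydrogen each. C2 bears no hydrogen, and C4 bears two. In this class one molecule becomes another; geometries, harmonic frequencies and energies are all computed at B3LYP-D3(BJ)/def2-SVP in the gas phase; both reaction energies are differences between the reactant and the product, each at its lowest located minimum, product side less reactant side. This step's reaction energy is -31.9 kcal/mol in electronic energy and -30.3 kcal/mol with zero-point energy: a correction of +1.6 kcal/mol. The correction is a change in zero-point energy, the energy that every vibration keeps even at absolute zero: as many molecules leave as entered, and what changes is how stiff the vibrations are. Whatever the class, over 14,077 computed steps in which one molecule becomes another, the largest with 26 non-hydrogen atoms, the median of the corrections is 0.0 kcal/mol and four in five fall between -0.9 kcal/mol and +1.8 kcal/mol; where no class is known, nothing is added to the electronic reaction energy; keep a margin of 1.8 kcal/mol. Set apart as this class, 127 counted steps show a median correction of +1.8 kcal/mol, with +1.6 kcal/mol to +2.3 kcal/mol for four in five; this step lies at the lower end of that range. The class's rule gives a further step's reaction energy with zero-point energy as its electronic reaction energy plus 1.8 kcal/mol, give or take 0.5 kcal/mol, that range's farthest reach from its median; the margins told here describe the correction's spread, not the reaction energy's accuracy. Worked on this step, the rule by the count of molecules keeps -31.9 kcal/mol; computed: -30.3 kcal/mol; 1.6 kcal/mol apart, inside the count's margin of 1.8 kcal/mol. The class's rule on this step: -31.9 kcal/mol plus 1.8 kcal/mol gives -30.1 kcal/mol, 0.2 kcal/mol from the computed -30.3 kcal/mol, inside the class's margin of 0.5 kcal/mol; on this step the class's rule is the closer of the two.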